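Given `FC(F)(F)c1ccc([C:2]#[CH:9])cc1.C[S:6][OH:7]>>C[S@@:6]([C:2](c1ccc(C(F)(F)F)cc1)=[CH2:9])=[O:7]`, which of C9-H7, C2-S6 and O7-H7 have to be made, which has to be broken, and what is the step's reaction energy between its two sides?

The step drawn here, read from left to right, is a syn addition of a sulfenic acid to an alkyne over five centres, giving the vinyl sulfoxide.

On the left stand two molecules. One is an aryl alkyne: a benzene ring with a trifluoromethyl group para to a terminal triple bond. In it, C2 is the alkyne carbon attached to the ring, and C9 is the terminal alkyne carbon, which bears one hydrogen. The other is methanesulfenic acid, in which a methyl group sits on S6, a single bond joins S6 to O7, and O7 bears H7. On the right stands a single molecule, the vinyl sulfoxide. Two bonds are new on the product side. C2-S6 forms at the ring-bearing alkyne carbon, and C9-H7 forms at the terminal one. One bond is gone: O7-H7 breaks, which leaves O7 with no hydrogen. C9 ends as a methylene end that bears the former H7 beside the hydrogen it had in the alkyne. C9-C2, a triple bond on the left, is drawn as a double bond on the right. The bond between sulfur and oxygen is drawn single in the acid and double in the sulfoxide. S6 is drawn as a stereocentre in the product, with one defined configuration.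

Geometries, harmonic frequencies and energies are all computed at B3LYP-D3(BJ)/def2-SVP in the gas phase; throughout this class two molecules become one; the two reaction energies told here are taken between the separate, relaxed molecules of the two sides, as the product side's energy less the reactant side's; 298.15 K, every species an ideal gas at 1 atm. In electronic energy the reaction energy is -26.7 kcal/mol, in free energy -11.3 kcal/mol: this step's correction comes to +15.4 kcal/mol. +13.5 kcal/mol is the entropy term by itself: two freely moving molecules have become one, which trades translation and rotation for vibration; the rest of the correction, +1.9 kcal/mol, is zero-point energy and thermal enthalpy. Over all 22,021 computed steps in which two molecules become one, whatever their class, none larger than 28 non-hydrogen atoms, the correction has a median of +18.1 kcal/mol, and four in five lie between +16.1 kcal/mol and +19.7 kcal/mol; a step of an unknown class can go by this: add 18.1 kcal/mol to its electronic reaction energy, give or take 2.0 kcal/mol. That count is mostly of cycloadditions, though, and a whole class of any kind can lie outside its margin, often at about 15 kcal/mol. Counting this class alone, 289 steps give a median correction of +15.2 kcal/mol, four in five between +14.0 kcal/mol and +16.5 kcal/mol; the step told here stands inside that range. Knowing the class sharpens the estimate: add 15.2 kcal/mol to the electronic reaction energy of a further step to reach the one in free energy, margin 1.3 kcal/mol, as far as that range reaches from the median; such a margin covers the correction alone and says nothing of how accurate either reaction energy is. For this step the count of molecules alone leads to -8.6 kcal/mol, the calculation to -11.3 kcal/mol: a gap of 2.7 kcal/mol, outside the count's margin of 2.0 kcal/mol. By the class's rule the estimate is -26.7 kcal/mol plus 15.2 kcal/mol, or -11.5 kcal/mol: a gap of 0.2 kcal/mol to the computed -11.3 kcal/mol, inside that rule's margin of 1.3 kcal/mol; of the two the class's rule lands nearer.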